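`CO[B:3](OC)[CH2:7][CH:5]=[CH2:8].FC(F)[CH:4]=[O:1]`

Six atoms make the ring: B3, C7, C5, C8, C4 and O1, and O1 closes back onto B3. I walk round it once. In `CO[B:3](OC)[CH2:7][CH:5]=[CH2:8]`, B3 carries two methoxy groups and sits on C7. C7 is a methylene carbon joined to C5, and C5 is double-bonded to the methylene end C8. In the aldehyde `FC(F)[CH:4]=[O:1]`, C4 carries the difluoromethyl group and is double-bonded to O1.

I write the whole change down: `CO[B:3](OC)[CH2:7][CH:5]=[CH2:8].FC(F)[CH:4]=[O:1]>>CO[B:3](OC)[O:1][C@H:4](C(F)F)[CH2:8][CH:5]=[CH2:7]`. Now the bookkeeping. C8-C4 forms. B3-O1 forms. C7-B3 breaks. C5-C7 rises to a double bond. C8-C5 drops to a single bond. O1-C4 drops to a single bond. That is all six ring bonds, and each one changes. The methoxy groups and the difluoromethyl group stay untouched.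

Where is the fork, then? The same bonds change on both paths. The paths differ by name. The ring at one transition state is a boat, and at the other it is a chair. The boat path ends in `[CH2:7]=[CH:5][CH2:8][C@H:4]([O:1][B:3](OC)OC)C(F)F`. The chair path ends in `[CH2:7]=[CH:5][CH2:8][C@@H:4]([O:1][B:3](OC)OC)C(F)F`. I compare the two drawings, and they differ in the configuration at C4 alone. They are mirror images, and the hand drawn is arbitrary: the reactants are achiral, so each path gives both enantiomers.

I set out what is open. How long are the changing bonds at each transition state? How high is each barrier? What separates the two saddle points?

I take the boat. Three distances matter: the two new bonds and the one that breaks. The optimised structure has 2.40 Å for C8-C4 and 1.68 Å for B3-O1 and 1.70 Å for C7-B3 at the boat transition state. Distances give me one view. A second view comes from the bonding itself: the bond orders are of Wiberg's kind, in the IAO basis, at B3LYP-D3(BJ)/def2-SVP. I pick the new bond to oxygen and read its progress. B3-O1 stands at 49% of its change in bond order at the boat transition state.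

Now the chair, with the same three distances. Its saddle point shows 2.41 Å for C8-C4 and 1.72 Å for B3-O1 and 1.68 Å for C7-B3 at the chair transition state. I read the same bond again. B3-O1 stands at 44% of its change in bond order.

Both geometries are in hand. Now I turn to the energies, and I fix their convention: what follows is electronic energy at ωB97M-V/def2-TZVP on geometries from B3LYP-D3(BJ)/def2-SVP in the gas phase wherever nothing else is named, with each barrier counted from the separated molecules. I put the two barriers side by side. Going from the boat path to the chair path lowers the barrier in electronic energy above the separated molecules at ωB97M-V/def2-TZVP//B3LYP-D3(BJ)/def2-SVP in the gas phase by 5.5 kcal/mol, from 9.0 kcal/mol to 3.5 kcal/mol. That settles the comparison of the computed paths: the chair path is favoured over the boat path, of the paths computed.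

What separates the two transition states? I begin with the new bond to oxygen. B3-O1 at the boat transition state, 1.68 Å, is shorter than that bond at the chair transition state, 1.72 Å. And the other two bonds that I measured? The two paths are about the same in the C8-C4 distance, the C7-B3 distance, the share of its change in bond order that C8-C4 has made and the share of its change in bond order that C7-B3 has made, all at the transition state.

Next I look inside each path, one at a time. How do the bonds on the boat path stand against each other? At the boat transition state, C8-C4 is less advanced than B3-O1. Then the bond to oxygen against the bond that breaks. B3-O1 is further along than C7-B3 at the boat transition state. I ask the same of the chair. B3-O1 is further along than C7-B3 at the chair transition state.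

Where on the reaction coordinate do the two saddle points lie? The transition state is early in both paths.

Now the product side. The reaction energy in electronic energy between the separate, relaxed molecules of the two sides at ωB97M-V/def2-TZVP//B3LYP-D3(BJ)/def2-SVP in the gas phase on the boat path, -51.7 kcal/mol, and that on the chair path, -51.8 kcal/mol, are about the same. The small gap between them can only come from the conformers computed.

One check remains: the two barriers at the level that gave the geometries. The barrier in electronic energy above the separated molecules at B3LYP-D3(BJ)/def2-SVP in the gas phase on the chair path, -2.0 kcal/mol, is lower than that on the boat path, 2.3 kcal/mol.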